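Study note: one saddle point, several levels. The drawing first: `CO[C@:1]12[CH:6]=[CH:3][C@H:9]([CH2:5][CH2:4]1)[CH:10]=[C:11]2C#N>>CO[c:1]1[cH:6][cH:3][cH:9][cH:10][c:11]1C#N.[CH2:5]=[CH2:4]`. Bridgehead C1 carries the methoxy group, and its neighbour C11 carries the cyano group. The other bridgehead, C9, carries a hydrogen and no other substituent. The methylene carbons C4 and C5 form the saturated bridge between C1 and C9. The same two bridgeheads are also linked through C6 and C3 on one side and through C11 and C10 on the other, and each of those two bridges holds a double bond as drawn. C1-C4 and C9-C5 are the two bonds that break, and C5-C4 rises to a double bond, so the saturated bridge leaves as `C=C`. The six carbons left behind make up the ring of `COc1ccccc1C#N`, with the methoxy and cyano groups on neighbouring carbons. The step drawn here, read from left to right, is a retro-Diels-Alder loss of an alkene from a bicyclooctadiene to an arene.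

The saddle point and the minima on both sides were optimised at B3LYP-D3(BJ)/def2-SVP in the gas phase, and every other level here is a single point on those geometries. How high is the barrier to losing the bridge? What do the other levels make of this same saddle point, and how far does each number sit from the one at the geometry's own level? What follows is electronic energy at B3LYP-D3(BJ)/def2-SVP in the gas phase, with each barrier counted from the reactant at its lowest located minimum, wherever nothing else is named. For the saddle point as optimised, the calculation gives a 26.2 kcal/mol barrier in electronic energy above the reactant at its lowest located minimum at B3LYP-D3(BJ)/def2-SVP in the gas phase. A first single point on those geometries gives a 26.9 kcal/mol barrier in electronic energy above the reactant at its lowest located minimum at B3LYP-D3(BJ)/6-31G(d)//B3LYP-D3(BJ)/def2-SVP in the gas phase. The second single point brings a 24.4 kcal/mol barrier in electronic energy above the reactant at its lowest located minimum at B3LYP-D3(BJ)/def2-TZVP//B3LYP-D3(BJ)/def2-SVP in the gas phase. The third stands at a 32.3 kcal/mol barrier in electronic energy above the reactant at its lowest located minimum at M06-2X/6-31G(d)//B3LYP-D3(BJ)/def2-SVP in the gas phase.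

Now the energy of the whole step, products against reactant. The geometry's own level has a reaction energy that comes to -5.8 kcal/mol in electronic energy between the separate, relaxed molecules of the two sides at B3LYP-D3(BJ)/def2-SVP in the gas phase. The first single point yields a reaction energy that comes to -4.9 kcal/mol in electronic energy between the separate, relaxed molecules of the two sides at B3LYP-D3(BJ)/6-31G(d)//B3LYP-D3(BJ)/def2-SVP in the gas phase. The second yields a reaction energy that comes to -11.3 kcal/mol in electronic energy between the separate, relaxed molecules of the two sides at B3LYP-D3(BJ)/def2-TZVP//B3LYP-D3(BJ)/def2-SVP in the gas phase. The third yields a reaction energy that comes to 1.2 kcal/mol in electronic energy between the separate, relaxed molecules of the two sides at M06-2X/6-31G(d)//B3LYP-D3(BJ)/def2-SVP in the gas phase.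

Back to the barriers, each set beside the one at the geometry's own level, in the same order. For the first single point, from B3LYP-D3(BJ)/def2-SVP to B3LYP-D3(BJ)/6-31G(d)//B3LYP-D3(BJ)/def2-SVP the barrier, counted from the reactant at its lowest located minimum, moves by 0.7 kcal/mol: the two values count as about the same; both barriers are in electronic energy in the gas phase. For the second, from B3LYP-D3(BJ)/def2-SVP to B3LYP-D3(BJ)/def2-TZVP//B3LYP-D3(BJ)/def2-SVP the barrier, counted from the reactant at its lowest located minimum, falls by 1.8 kcal/mol; both barriers are in electronic energy in the gas phase. For the third, from B3LYP-D3(BJ)/def2-SVP to M06-2X/6-31G(d)//B3LYP-D3(BJ)/def2-SVP the barrier, counted from the reactant at its lowest located minimum, rises by 6.1 kcal/mol; both barriers are in electronic energy in the gas phase. Outside that comparison, ωB97M-V/def2-TZVP, which benchmarks usually find more accurate, gives this step a barrier of 33.2 kcal/mol and a reaction energy of -0.9 kcal/mol on the same geometries.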